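Which bonds does this step make at its labelled atoms, and what stands on those atoms? In `COC(=O)[CH:2]=[N+:7]=[N-:5].C[C:6](C1CC1)=[S:8]>>COC(=O)[C@@H:2]1[N:7]=[N:5][C@@:6](C)(C2CC2)[S:8]1`, C2 carries one hydrogen and a methyl ester group, and C6 carries a methyl group and a cyclopropyl ring. As drawn, from left to right, this step is a 1,3-dipolar cycloaddition of a diazo compound to a thiocarbonyl group. The left side holds two neutral molecules. One is methyl diazoacetate, whose chain of C2, N7 and N5 is drawn with a double bond between C2 and N7 and another between N7 and N5, a formal positive charge on N7 and a formal negative charge on N5. The other is a thioketone with a double bond between C6 and S8. The right side holds one molecule, with a five-membered ring of C2, N7, N5, C6 and S8. Two bonds form: C2-S8 joins the diazo carbon to sulfur, and N5-C6 joins the terminal nitrogen to the thiocarbonyl carbon. C2-N7 drops to a single bond, and S8-C6 drops to a single bond. N7 and N5 stand neutral in the ring, joined by a double bond, with both formal charges gone. C2 and C6 each hold four different groups in the product, and the drawing fixes a configuration at each.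

Both levels are run on one set of geometries, from B3LYP-D3(BJ)/def2-SVP; the comparison is of electronic energies in the gas phase; each reaction energy is taken between the separate, relaxed molecules of the two sides. The reaction energy of this step is -10.8 kcal/mol at B3LYP/def2-SVP, -19.4 kcal/mol at B3LYP-D3(BJ)/def2-SVP; that is a shift of -8.6 kcal/mol. Over 71 counted steps of this class, the shift has a median of -8.1 kcal/mol, eight of ten from -9.5 kcal/mol to -6.2 kcal/mol; this step is among those counted and lies inside that span. On a further step of the class, take 8.1 kcal/mol off the value at B3LYP/def2-SVP, and the result estimates its reaction energy at B3LYP-D3(BJ)/def2-SVP, give or take 1.9 kcal/mol (how far the span above reaches from its median); it is the shift's spread that the margin measures: how near either level comes to the true value is another matter. On this step: -10.8 kcal/mol less 8.1 kcal/mol gives -18.9 kcal/mol, where B3LYP-D3(BJ)/def2-SVP gives -19.4 kcal/mol; the difference, 0.5 kcal/mol, is inside the margin.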